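Bonds to settle in `COC[N:7]=[N+:4]=[N-:3].C[C:8](C)=[CH:6][N+](=O)[O-]>>COC[N:7]1[N:4]=[N:3][C@H:6]([N+](=O)[O-])[C:8]1(C)C`: N7-C8 forms, N3-C6 forms, and nothing is drawn as breaking. This reaction stands for all four members, and my notes use its labels. C8-C6, drawn double in `C[C:8](C)=[CH:6][N+](=O)[O-]`, drops to a single bond in the same step, and so does N7-N4. C8 carries two methyl groups, and C6 carries the nitro group and one hydrogen. The three nitrogens make a chain, N7, N4, N3, with the varied group on N7 and N3 at the free end. Closing both new bonds gives `COC[N:7]1[N:4]=[N:3][C@H:6]([N+](=O)[O-])[C:8]1(C)C`, a five-membered ring of N7, N4, N3, C6 and C8.

The other reactant stays the same throughout. What differs is the group on N7, so the change sits directly on an atom that takes a new bond. In `COC[N:7]=[N+:4]=[N-:3]` and `C=CC[N:7]=[N+:4]=[N-:3]` a methylene carbon stands on N7, followed by a methoxy oxygen in the methoxymethyl member and by a carbon-carbon double bond in the allyl member. In `CS(=O)(=O)[N:7]=[N+:4]=[N-:3]` sulfur stands on N7, carrying two oxygens and a methyl group. Then `CC[N:7]=[N+:4]=[N-:3]` returns to a methylene carbon on N7, with a methyl group beyond it. That makes three members with carbon on N7 and one with sulfur.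

Open questions: how high is each barrier, and what else changes from member to member alongside it?

Heights now. The level is ωB97M-V/def2-TZVP//B3LYP-D3(BJ)/def2-SVP in the gas phase, the energies are given in electronic energy and a barrier is counted from the separated molecules, unless something else is named. For the reaction drawn above, the calculation gives an 18.6 kcal/mol barrier in electronic energy above the separated molecules at ωB97M-V/def2-TZVP//B3LYP-D3(BJ)/def2-SVP in the gas phase for the methoxymethyl member. Two others go side by side: the barrier in electronic energy above the separated molecules at ωB97M-V/def2-TZVP//B3LYP-D3(BJ)/def2-SVP in the gas phase for the allyl member, 17.6 kcal/mol, is lower than that for the methylsulfonyl member, 18.8 kcal/mol. The remaining one is a 17.8 kcal/mol barrier in electronic energy above the separated molecules at ωB97M-V/def2-TZVP//B3LYP-D3(BJ)/def2-SVP in the gas phase for the ethyl member. The four barriers cover a range of 1.2 kcal/mol between the lowest and the highest value of the barrier in electronic energy above the separated molecules at ωB97M-V/def2-TZVP//B3LYP-D3(BJ)/def2-SVP in the gas phase in the series.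

Does the reaction energy change along with the barrier? For the drawn reaction I note a reaction energy for the methoxymethyl member of -31.0 kcal/mol in electronic energy between the separate, relaxed molecules of the two sides at ωB97M-V/def2-TZVP//B3LYP-D3(BJ)/def2-SVP in the gas phase. Then there is a reaction energy for the allyl member of -30.0 kcal/mol in electronic energy between the separate, relaxed molecules of the two sides at ωB97M-V/def2-TZVP//B3LYP-D3(BJ)/def2-SVP in the gas phase. Beside it goes a reaction energy for the methylsulfonyl member of -27.1 kcal/mol in electronic energy between the separate, relaxed molecules of the two sides at ωB97M-V/def2-TZVP//B3LYP-D3(BJ)/def2-SVP in the gas phase. This list closes with a reaction energy for the ethyl member of -29.2 kcal/mol in electronic energy between the separate, relaxed molecules of the two sides at ωB97M-V/def2-TZVP//B3LYP-D3(BJ)/def2-SVP in the gas phase.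

Next quantity: the lengths of the new bonds at the saddle point, one bond at a time. In rising order of the length of N7-C8 at the transition state: the allyl member, 2.07 Å, and the ethyl member, 2.07 Å, and the methoxymethyl member, 2.07 Å, about the same; the methylsulfonyl member, 2.12 Å. Now the bond at the nitrogen end of the chain. The optimised structures have N3-C6 at 2.16 Å at the transition state of the methoxymethyl member and N3-C6 at 2.18 Å at the transition state of the allyl member. The other two pairs read as N3-C6 at 2.13 Å at the transition state of the methylsulfonyl member and N3-C6 at 2.17 Å at the transition state of the ethyl member.

How evenly do the two new bonds change? Bond orders are Wiberg bond orders in the IAO basis, at B3LYP-D3(BJ)/def2-SVP. The calculation finds a synchronicity of 0.93 at the transition state of the methoxymethyl member and a synchronicity of 0.91 at the transition state of the allyl member. Alongside these I write down a synchronicity of 0.98 at the transition state of the methylsulfonyl member and a synchronicity of 0.91 at the transition state of the ethyl member.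

The one member with sulfur on N7 deserves its own line. N7-C8 stands at 35% of its change in bond order at the transition state of the methylsulfonyl member, and N3-C6 stands at 36% of its change in bond order. At the transition state of the methylsulfonyl member, N3-C6 and N7-C8 are about equally far along.

And where does the saddle point lie on the path? Here the transition state is early in all four members.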